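Which bonds have to be made and broken in `CC(C)[C:1](=O)[C@:8]1(C)[CH:2]=[CH:9][CH:5]=[CH:7]1>>CC(C)[C:1](=O)[C@H:2]1[C:8](C)=[CH:7][CH:5]=[CH:9]1`, and what else changes around the ring?

C1-C8 has to break and a new bond C1-C2 has to form. The step drawn here, read from left to right, is a [1,5]-sigmatropic shift of an acyl group around a cyclopentadiene ring.

Take the reactant, `CC(C)[C:1](=O)[C@:8]1(C)[CH:2]=[CH:9][CH:5]=[CH:7]1`, atom by atom. Its five-membered ring is made of C8, C2, C9, C5 and C7. C8 is the one saturated ring carbon: it bears a methyl group and the acyl group, and inside the ring it is joined to C2 and C7. The acyl group is a ketone carbonyl whose carbon, C1, carries the oxygen and an isopropyl group, and its remaining bond is C1-C8. Each of the other four ring atoms carries one hydrogen. These four atoms form two double bonds, C2-C9 and C5-C7, linked by the single bond C9-C5. C2 is one of the two ring neighbours of C8, and it is the atom that takes up C1.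

The two double bonds of the ring change places as well. C2-C9 drops to a single bond, and C5-C7 drops to a single bond. C8-C7 rises to a double bond, and C9-C5 rises to a double bond. The carbonyl oxygen and the isopropyl group stay on C1.

The product, `C[C:8]1=[CH:7][CH:5]=[CH:9][C@H:2]1[C:1](=O)C(C)C`, has the new bond C1-C2 and a new pair of ring double bonds, C8-C7 and C9-C5. C2 is now the saturated ring carbon, bearing the acyl group and its own hydrogen, and C8 is a doubly bonded ring carbon that keeps its methyl group.

Both barriers are electronic energies in the gas phase, counted from the reactant at its lowest located minimum, on geometries from B3LYP-D3(BJ)/def2-SVP. At M06-2X/def2-TZVP this step's barrier is 19.3 kcal/mol, at ωB97M-V/def2-TZVP 21.1 kcal/mol: a move by +1.8 kcal/mol. For that change the class's median is +1.5 kcal/mol over 60 steps computed alike; eight of ten lie between +1.1 kcal/mol and +1.9 kcal/mol; this step lies inside that span. Add the class's median to a barrier at M06-2X/def2-TZVP: in eight of ten or more of these steps the sum lay within 0.4 kcal/mol of the barrier at ωB97M-V/def2-TZVP; on a next step of the class allow for as much. Held against this step: the sum, 20.8 kcal/mol, lies 0.3 kcal/mol from the barrier at ωB97M-V/def2-TZVP, 21.1 kcal/mol: inside the allowance.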